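Bonds to make and break, from the drawing `C=CC[N+:4](=[CH2:7])[O-:8].C[C:3]#[C:9]C=O>>C=CC[N:4]1[CH2:7][C:3](C)=[C:9](C=O)[O:8]1`: C7-C3 and O8-C9 are the two to make, and nothing is broken outright. The step drawn here, read from left to right, is a 1,3-dipolar cycloaddition of a nitrone to an alkyne.

The nitrone `C=CC[N+:4](=[CH2:7])[O-:8]` has N4 at its centre, with a formal positive charge. N4 carries three things: an allyl group, a double bond to the methylene carbon C7, and a single bond to O8, which holds the formal negative charge. C7 bears two hydrogens. The alkyne `C[C:3]#[C:9]C=O` is a four-carbon aldehyde, with its triple bond between C3 and C9. C3 bears a methyl group and C9 bears the formyl group. The two ends of the alkyne therefore differ, and the drawing says which way round the partners meet: C7-C3 joins the methylene end of the nitrone to the methyl-bearing alkyne carbon, and O8-C9 joins the oxygen to the formyl-bearing carbon. In the same step, C7-N4 drops to a single bond and C3-C9 drops to a double bond. N4-O8 is drawn as a single line on both sides of the arrow. The double bond of the allyl group and the carbon-oxygen double bond of the aldehyde are drawn unchanged on both sides.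

New in the product `C=CC[N:4]1[CH2:7][C:3](C)=[C:9](C=O)[O:8]1` is a neutral ring of five atoms, N4, C7, C3, C9 and O8, with the formal charges gone. Its one carbon-carbon double bond, C3-C9, bears the methyl group and the formyl group, and N4 keeps the allyl group.

Electronic energies in the gas phase, barriers from the separated molecules; both levels on geometries from B3LYP-D3(BJ)/def2-SVP. The barrier of this step: 11.5 kcal/mol at B3LYP/def2-SVP; 3.0 kcal/mol at B3LYP-D3(BJ)/def2-SVP; the move, -8.5 kcal/mol. For that change the class's median is -7.7 kcal/mol over 194 steps computed alike; eight of ten lie between -9.1 kcal/mol and -6.1 kcal/mol; this step lies inside that span. In eight of ten or more of these steps the class's median, added to the barrier at B3LYP/def2-SVP, gave the barrier at B3LYP-D3(BJ)/def2-SVP to within 1.6 kcal/mol: on a next step of the class computed alike allow for that much. For this step too the sum came within the allowance: 3.8 kcal/mol, 0.8 kcal/mol from its barrier at B3LYP-D3(BJ)/def2-SVP. On the same geometries the more reliable ωB97M-V/def2-TZVP gives this step a barrier of 10.4 kcal/mol.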